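On seeing `[H]/N=[CH:4]/[C:6]([NH2:3])=[C:9](\N)NN` and `[H]/N=[CH:4]/[C:9](N)([C-:6]=[NH2+:3])NN`, the forecaster thought of a shift of one carbon group between two neighbouring carbons. The drawn structures say what moves. The imine carbon C4 is bonded to C6 in the reactant and to C9 in the product. C6-C4 breaks and C9-C4 forms. C9-C6 is drawn as a double bond in the reactant and drops to a single bond, whereas C6-N3 rises to a double bond. C6 ends with a formal negative charge and N3 with a formal positive one. No hydrogen changes its place, and the three reacting carbons form a ring of three atoms at the saddle point.

The forecaster reasoned that such a migration would run easily in the opposite sense, toward the alkene. It reasoned that the step as written should cost energy, since a conjugated alkene bearing amino groups would be traded for a carbene-like carbon next to a quaternary one. The amino group on C6 was expected to ease that cost by sharing its lone pair with the carbene-like centre. The forecaster concluded that the barrier should contain the greater part of the energy difference between the two ends plus the price of the three-centre bridge. The forecaster inferred that the saddle point should look like the product, because the product was thought to lie above the reactant. The new bond was expected to be largely made and the old one largely broken, with C4 expected to bridge unevenly and lean toward C9.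

The geometry comes first. The old bond starts with C6-C4 measuring 1.44 Å at the reactant end of the path, and the new one ends with C9-C4 measuring 1.52 Å at the product end of the path. In the three-membered ring the calculation gives C9-C4 measuring 1.77 Å at the transition state. On this distance, the forecast of 1.78 Å for C9-C4 was 0.01 Å too long, which counts as a hit. For the bond that opens the calculation gives C6-C4 measuring 1.84 Å. On this distance, the forecast of 2.05 Å for C6-C4 was 0.21 Å too long.

The energy is the next question, and its convention is stated once: barriers are counted from the minimum at the reactant end of the path; unless something else is named they are given in electronic energy, in the gas phase, at M06-2X/def2-TZVP//B3LYP-D3(BJ)/def2-SVP. Between the two minima the calculation gives a 43.2 kcal/mol reaction energy in electronic energy between the minima at the two ends of the path at M06-2X/def2-TZVP//B3LYP-D3(BJ)/def2-SVP in the gas phase. For the climb to the saddle point it gives a barrier in electronic energy above the minimum at the reactant end of the path at M06-2X/def2-TZVP//B3LYP-D3(BJ)/def2-SVP in the gas phase that comes to 62.7 kcal/mol. On the height, the blind forecast of 58.0 kcal/mol for the barrier in electronic energy above the minimum at the reactant end of the path at M06-2X/def2-TZVP//B3LYP-D3(BJ)/def2-SVP in the gas phase was 4.7 kcal/mol too low.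

What remains is how far the two bonds have come at the top. For what follows, the charges are IAO charges and the bond orders are of Wiberg's kind, in the IAO basis, at B3LYP-D3(BJ)/def2-SVP. The calculation gives a bond order of 0.56 for C9-C4 at the transition state and a bond order of 0.51 for C6-C4. In terms of progress, C9-C4 stands at 59% of its change in bond order, and C6-C4 stands at 58% of its change in bond order. On the position of the saddle point along the path, the blind forecast that the transition state would be late does not hold: this is a central transition state.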